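The groups on the reacting atoms can be read straight off the drawing: `CC(=O)[N-:4][N+:6](C)=[CH2:9].CC(=O)[C:5](C)=[CH2:3]>>CC(=O)[N:4]1[N:6](C)[CH2:9][C@@:5](C)(C(C)=O)[CH2:3]1`. As drawn, from left to right, this step is a 1,3-dipolar cycloaddition of an azomethine imine to an alkene. In the left-hand molecule, `[CH2:9]=[N+:6](C)[N-:4]C(C)=O`, N4 carries an acetyl group and the formal negative charge. Its neighbour N6 carries a methyl group and the formal positive charge, and it is double-bonded to C9, a methylene end. The other molecule, `[CH2:3]=[C:5](C)C(C)=O`, is a ketone: C5 bears a methyl group and an acetyl group, and it is double-bonded to C3, a second methylene end. The product, `CC(=O)[N:4]1[CH2:3][C@:5](C)(C(C)=O)[CH2:9][N:6]1C`, is a single neutral molecule holding a five-membered ring of two adjacent nitrogens and three carbons. Two bonds form between the molecules: C9-C5 joins the methylene end of the left-hand molecule to the carbon bearing the methyl and acetyl groups, and N4-C3 joins the acetylated nitrogen to the remaining methylene end. C9-N6 drops to a single bond, and C5-C3 drops to a single bond. The formal charges on N4 and N6 are gone on the product side. C5 is now bonded to four carbons and is drawn with one defined configuration. Each reaction energy is taken between the separate, relaxed molecules of the two sides; the energies are electronic, in the gas phase; only the level of the energy changes: the geometries are those of B3LYP-D3(BJ)/def2-SVP. From B3LYP-D3(BJ)/def2-SVP to B3LYP-D3(BJ)/def2-TZVP this step's reaction energy goes from -44.0 kcal/mol to -35.0 kcal/mol: a shift of +9.0 kcal/mol. In this class, with 238 steps counted, shifts run from +8.0 kcal/mol to +10.1 kcal/mol in eight cases of ten, with a median of +8.8 kcal/mol; among those counted, this step lies inside that span. With a further step of this class in hand, add 8.8 kcal/mol to the value at B3LYP-D3(BJ)/def2-SVP, and the result estimates its reaction energy at B3LYP-D3(BJ)/def2-TZVP, usually to within 1.3 kcal/mol, as far as that span reaches from the median; what the margin covers is the shift's spread among the counted steps, not the error of either level. For this step the rule yields -44.0 kcal/mol plus 8.8 kcal/mol, that is -35.2 kcal/mol; the value computed at B3LYP-D3(BJ)/def2-TZVP is -35.0 kcal/mol, a gap of 0.2 kcal/mol, inside the margin.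

How often such an estimate holds was counted on some computed cases of the class; for further cases it may hold less often.

With the geometries unchanged, a better level, ωB97M-V/def2-TZVP, gives this step a reaction energy of -46.3 kcal/mol.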